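Begin at the reactant end of the path, with every bond as drawn, and have the whole reaction in front of you: `CO/[CH:3]=[CH:8]/[CH:2]=[C:5](/Cl)[CH3:6]>>CO[CH2:3]/[CH:8]=[CH:2]\[C:5](Cl)=[CH2:6]`. Read the left-hand side with me. You have a chain of five carbon atoms, and you walk along it in the order C3, C8, C2, C5, C6. A methoxy group stands on C3. C3 is doubly bonded to C8, C8 is singly bonded to C2, and C2 is doubly bonded to C5. C5 carries the chlorine and is joined to C6, a methyl carbon, and one of the three hydrogens on C6 is H6, the atom to keep in mind today.

Now read the right-hand side. The same five carbons stand in the same order, and the chlorine and the methoxy group stay on their carbons. The former H6 now stands on C3, at the opposite end of the chain from where you met it. C6 has become a methylene end. Write the changes down for yourself. H6-C3 forms and H6-C6 breaks. C8-C3 drops to a single bond, C2-C8 rises to a double bond, C5-C2 drops to a single bond, and C6-C5 rises to a double bond.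

As drawn, from left to right, this step is a [1,5]-sigmatropic hydrogen shift.

From here on you need a yardstick for the numbers. What follows is electronic energy at B3LYP-D3(BJ)/def2-SVP in the gas phase, with each barrier counted from the minimum at the reactant end of the path, wherever nothing else is named. The bond orders are of Wiberg's kind, in the IAO basis.

Put your eye on H6 and on its two partners in this story, C6 and C3. Once 24% of the stretch of the path in which the bonds change lies behind, the electronic energy at B3LYP-D3(BJ)/def2-SVP in the gas phase has come to 25.8 kcal/mol above the minimum at the reactant end of the path; H6-C3 measures 1.80 Å (bond order 0.11), H6-C6 measures 1.13 Å (0.82).

Where does the transition state lie? The transition state lies at 50% of the stretch of the path in which the bonds change. How high does it stand? The calculation gives a 38.5 kcal/mol barrier at B3LYP-D3(BJ)/def2-SVP in the gas phase, in electronic energy, above the minimum at the reactant end of the path. Right beside that figure goes a 42.2 kcal/mol barrier at ωB97M-V/def2-TZVP//B3LYP-D3(BJ)/def2-SVP in the gas phase, in electronic energy, above the minimum at the reactant end of the path. How far have the bond changes come at that point? Judged by how far the bond changes have come at the transition state, 53% on average (under 40% early, over 60% late), the transition state is central; the per cent of the stretch says where it lies on the way, which is another measure.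

Now take the two bonds to H6. Do H6-C6 and H6-C3 change together, or one after the other? Along the path H6-C6 and H6-C3 change together. Along the path the bonds change in one stage.

Return to H6 once more, this time looking from the side of C3, and read off its distance to C6 as well. Once 75% of the stretch of the path in which the bonds change lies behind, the electronic energy at B3LYP-D3(BJ)/def2-SVP in the gas phase has come to 29.4 kcal/mol above the minimum at the reactant end of the path; H6-C3 measures 1.14 Å (bond order 0.81), H6-C6 measures 1.82 Å (0.11).

Note that the path goes on beyond the point at 75% of that stretch: the energy there is still 19.5 kcal/mol above the minimum at the product end of the path. The step as a whole carries a reaction energy of 9.9 kcal/mol at B3LYP-D3(BJ)/def2-SVP in the gas phase, in electronic energy, between the minima at the two ends of the path.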